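Take nothing on trust, and read the groups off the drawing: `CNC(=O)/[CH:6]=[CH:7]\[CH:2]=[CH:4]/[CH:5]=[CH2:9]>>CNC(=O)[C@@H:6]1[CH2:9][CH:5]=[CH:4][CH:2]=[CH:7]1`. C6 carries a secondary amide group through its carbonyl carbon, and the amide nitrogen bears a methyl group. C9 is a bare methylene end, bonded to C5. C7 stands next to C6, and C7, C2, C4 and C5 link the two ends in a chain of alternating double and single bonds. The drawn product holds a six-membered ring. C9-C6 is the new bond. C5-C4 and C2-C7 rise to a double bond. C9-C5, C4-C2 and C7-C6 drop to a single bond. In the transition state on this path, the amide carbonyl group is s-trans to the reacting C7-C6 double bond.

The step drawn here, read from left to right, is a 6 pi electrocyclic ring closure.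

The forecaster reasoned that the terminal bond would form as the pi bonds shift in one continuous motion. It expected no intermediate and a single stage. The forecaster reasoned that the partial new bond should put the transition state before the midpoint. The forecaster thought that the large change of geometry should pull it toward the centre. It concluded that the transition state would be central. The forecaster reasoned that a weak acceptor in the s-trans orientation should give little extra stabilization. It guessed its barrier from that.

The level is B3LYP-D3(BJ)/def2-SVP in the gas phase and the energies are given in electronic energy, unless something else is named; a barrier is counted from the minimum at the reactant end of the path. Bond orders are Wiberg bond orders in the IAO basis and charges are IAO charges.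

Where on the path does the transition state stand? The transition state comes at 39% of the stretch of the path in which the bonds change. The blind forecast that the transition state would be central does not hold: judged by how far the bond change has come at the transition state, 36% (under 40% early, over 60% late), the transition state is early; the per cent of the stretch says where it lies on the way, which is another measure.

How high is the barrier to closing C9-C6? The climb comes out as a 23.3 kcal/mol barrier in electronic energy above the minimum at the reactant end of the path at ωB97M-V/def2-TZVP//B3LYP-D3(BJ)/def2-SVP in the gas phase. The path itself carries a 20.0 kcal/mol barrier in electronic energy above the minimum at the reactant end of the path at B3LYP-D3(BJ)/def2-SVP in the gas phase. The blind forecast of 29.0 kcal/mol for the barrier in electronic energy above the minimum at the reactant end of the path at B3LYP-D3(BJ)/def2-SVP in the gas phase lies 9.0 kcal/mol over the calculated value.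

What has become of C9-C6 further along? At 51% of the stretch of the path in which the bonds change the electronic energy at B3LYP-D3(BJ)/def2-SVP in the gas phase is 18.4 kcal/mol above the minimum at the reactant end of the path, with C9-C6 at 2.21 Å (bond order 0.53).

And near the close of the stretch, where do C9 and C6 stand? At 98% of that stretch the energy is -11.7 kcal/mol, with C9-C6 at 1.68 Å (bond order 0.93).

The point at 98% of that stretch is not the path's end: its energy stands 12.7 kcal/mol above the minimum at the product end of the path. For the step as a whole, the calculation gives a reaction energy of -24.4 kcal/mol in electronic energy between the minima at the two ends of the path at B3LYP-D3(BJ)/def2-SVP in the gas phase.

How many stages does the path run in? The blind forecast that the path would run in one stage holds: the path runs in one stage.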